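What can be read off the drawing before any energy is asked for? The reaction is `[CH2:7]=[N+:9]=[N-:1].C1C[CH:8]=[C:3](C2OCCO2)C1>>C1C[C@@H:8]2[CH2:7][N:9]=[N:1][C@:3]2(C2OCCO2)C1`. Diazomethane, `[CH2:7]=[N+:9]=[N-:1]`, meets a cyclopentene, and two bonds form: C7-C8, from the methylene end to the ring carbon that carries a hydrogen, and N1-C3, from the terminal nitrogen to the ring carbon that carries the substituent. C8-C3 drops to a single bond, and C7-N9 drops to a single bond as well. In the member drawn, C3 bears a 1,3-dioxolan-2-yl group, whose attached carbon has two oxygens on it. In the other member, `CC(C)C[C:3]1=[CH:8]CCC1`, C3 bears an isobutyl group, a plain branched alkyl chain. The change sits directly on an atom that gains a bond, and C8 stands one atom away from it.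

What should such a change do to the barrier? The forecaster reasoned that diazomethane would add as a nucleophilic dipole, governed by how low the alkene's empty orbital lay. It reasoned that the isobutyl group would donate electrons and raise that orbital. The forecaster expected the two oxygens of the other group to pull density from the double bond and lower that orbital. It judged the two groups comparable in size. The forecaster concluded that the 1,3-dioxolan-2-yl member would have the lower barrier and guessed a figure for the gap.

Unless something else is named, barriers are counted from the separated molecules and given in electronic energy, in the gas phase, at ωB97M-V/def2-TZVP//B3LYP-D3(BJ)/def2-SVP. The blind forecast that the 1,3-dioxolan-2-yl member would have the lower barrier holds: the barrier in electronic energy above the separated molecules at ωB97M-V/def2-TZVP//B3LYP-D3(BJ)/def2-SVP in the gas phase for the isobutyl member, 17.4 kcal/mol, is higher than that for the 1,3-dioxolan-2-yl member, 14.7 kcal/mol. On the size of the gap, the blind forecast of 2.0 kcal/mol for the gap by which the 1,3-dioxolan-2-yl member would lie below the other, both barriers taken in electronic energy above the separated molecules at ωB97M-V/def2-TZVP//B3LYP-D3(BJ)/def2-SVP in the gas phase, came out 0.7 kcal/mol too small, which counts as a hit. Member against member, the barrier in electronic energy above the separated molecules at ωB97M-V/def2-TZVP//B3LYP-D3(BJ)/def2-SVP in the gas phase of the isobutyl member lies 2.7 kcal/mol above that of the 1,3-dioxolan-2-yl member.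

A barrier alone leaves open what happens at the saddle point, so each member's transition state has to be examined next. Bond orders are Wiberg bond orders in the IAO basis, at B3LYP-D3(BJ)/def2-SVP. At C3, where the change sits, how long is N1-C3, and how far has its bond order moved? And what of C7-C8, one atom along? The two members are about the same in the C7-C8 distance, the N1-C3 distance, the share of its change in bond order that C7-C8 has made and the share of its change in bond order that N1-C3 has made, all at the transition state.

Where on the path do the two transition states stand? The transition state is early in both members.

Where does the step end, once the new ring of five atoms is closed? The reaction energy in electronic energy between the separate, relaxed molecules of the two sides at ωB97M-V/def2-TZVP//B3LYP-D3(BJ)/def2-SVP in the gas phase for the 1,3-dioxolan-2-yl member, -43.6 kcal/mol, is lower than that for the isobutyl member, -39.6 kcal/mol.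

One question remains: what do the two barriers look like with the energies taken from the geometry calculation itself? The barrier in electronic energy above the separated molecules at B3LYP-D3(BJ)/def2-SVP in the gas phase for the isobutyl member, 13.5 kcal/mol, is higher than that for the 1,3-dioxolan-2-yl member, 10.8 kcal/mol.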